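Here is the step as drawn: `CC[n:1]1[n:7][c:3](-c2ccccc2Cl)[o:4][c:9]1=O>>CC[N-:1][N+:7]#[C:3]c1ccccc1Cl.O=[C:9]=[O:4]`. On N1 you see an ethyl group, on C3 a chlorophenyl group, and on C9 a carbonyl oxygen.

The step drawn here, read from left to right, is a loss of carbon dioxide from a 1,3,4-oxadiazol-2(3H)-one to a nitrile imine.

What is the molecule on the left? It is `CC[n:1]1[n:7][c:3](-c2ccccc2Cl)[o:4][c:9]1=O`, a neutral molecule with a central ring of five atoms. Inside that ring, N1 is bonded to N7 and C9, N7 to C3, C3 to O4, and O4 to C9. The chlorine of the aryl group stands on the ortho carbon, next to the ring carbon bonded to C3.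

What stands on the right? You find two separate molecules. The first is the nitrile imine `CC[N-:1][N+:7]#[C:3]c1ccccc1Cl`, an open chain of N1, N7 and C3. N1 bears a formal negative charge and N7 a formal positive charge. The second is carbon dioxide, `O=[C:9]=[O:4]`, with C9 at its centre between O4 and the former carbonyl oxygen.

Which bonds are gone? There are two: C3-O4 and N1-C9. Breaking both cuts the ring at two places and separates C9 and its two oxygens from the rest.

Which bonds are new? Every bond on the product side joins two atoms that are already bonded on the reactant side, so the step makes no new link between atoms. In the products, C3-N7 is drawn as a triple bond and C9-O4 as a double bond.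

The energies are electronic, in the gas phase; one set of geometries, optimised at B3LYP-D3(BJ)/def2-SVP, serves both levels; a reaction energy is the difference between the separate, relaxed molecules of the two sides.

At B3LYP/def2-SVP this step's reaction energy is 41.6 kcal/mol; at B3LYP-D3(BJ)/def2-SVP it is 45.8 kcal/mol: a shift of +4.2 kcal/mol.

For this class (111 counted steps), the shift has its median at +4.6 kcal/mol; +3.9 kcal/mol to +5.1 kcal/mol holds eight of ten; among those counted, this step lies inside that span.

For a further step in this class, the class's rule gives that step's reaction energy at B3LYP-D3(BJ)/def2-SVP as the one at B3LYP/def2-SVP plus 4.6 kcal/mol; 0.7 kcal/mol is the margin, that span's farthest reach from its median; the margin tells how well the one level can stand in for the other in this class, not how accurate either is.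

Applied to this step, the rule turns 41.6 kcal/mol into 46.2 kcal/mol (plus 4.6 kcal/mol), where B3LYP-D3(BJ)/def2-SVP gives 45.8 kcal/mol, 0.4 kcal/mol away, inside the margin.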